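A chlorine and a hydrogen flank the moving bond on the benzene side of both `[C@H]1(C(=O)N2CC[CH:9]([c:2]3cc([n:5][n:1]3-[c:3]3[cH:4]cc(c[c:7]3[Cl:6])Cl)C)CC2)[C@H](c2ccc(cc2F)F)CN(C1)C(C)(C)C`, molecule A, and `c1cc(ccc1Cc1sc2[n:12][c:11](-[c:14]3[cH:15]cc(c[c:17]3Cl)Cl)[c:10](n2n1)C=[O:13])Cl`, molecule B, and across that bond each carries a five-membered ring with a ring nitrogen on one flank.

Each shows a biaryl-type turn through the plane.

The drawings part at the remaining flank of the five-membered ring: molecule A has a saturated six-membered ring with one nitrogen there, joined through a ring carbon that carries H9, and molecule B has an aldehyde group. The bond itself also differs: N1-C3 starts from a ring nitrogen in molecule A, whereas C11-C14 starts from a ring carbon in molecule B.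

Energies and geometries come from OrbMol v2, a neural network potential.

The question, read forward from the drawings, is what each flank meets as the rings pass through a common plane.

Next to the axis of molecule A, C7 bears a chlorine, C4 bears a hydrogen, C2 bears a branched alkyl carbon and N5 is bare. In the flat form of molecule A C2 lines up with C4, and N5 with C7. At the transition state the angle between the two ring planes of molecule A comes to 2°; it is about 70° at the start and about 75° at the end. The torsion C2-N1-C3-C7 of molecule A measures 177° in the transition state. H4 sits on C4, and Cl6 sits on C7. Where C2 of molecule A passes C4, the nearest approach is H9···H4 at 1.76 Å. On the edge where N5 of molecule A faces C7, the closest contact at the saddle point is N5···Cl6 at 2.80 Å. N1-C3 of molecule A is 1.42 Å at all three points. At the transition state the angle C2-N1-C3 of molecule A comes to 132°; it is 128° at the start and 128° at the end.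

Barriers start from the starting form, in gas-phase electronic energy.

The turn costs a 16.4 kcal/mol barrier for molecule A.

A single starting conformer stands behind each barrier.

The step of molecule A ends 2.1 kcal/mol above its start. The same saddle point also defines a barrier of 14.3 kcal/mol for the way back of molecule A.

The potential imitates ωB97M-V with def2-TZVPD.

Next to the axis of molecule B, C10 bears an acyl carbon, N12 is bare, C17 bears a chlorine and C15 bears a hydrogen. Going through the plane brings C10 of molecule B past C15 and N12 past C17. In the aldehyde group, O13 sits on the carbon attached to C10, and H15 sits on C15. At the start the twist about C11-C14 of molecule B is about 60°, at the saddle point 0°, at the end about 60°. Where C10 of molecule B passes C15, the nearest approach is O13···H15 at 1.95 Å. Its passage carries a 5.0 kcal/mol barrier for molecule B. The end of molecule B lies at 0.2 kcal/mol against the start, which counts as level.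

Each molecule has a single located saddle point here, and more may exist.

Set side by side, the saddle points of the two turns give the comparison.

Molecule B passes over a barrier 11.4 kcal/mol lower than that of molecule A.

Remote from the moving bond, molecule A carries an amide-linked five-membered nitrogen ring with a difluorophenyl group, and molecule B carries a fused ring containing sulfur with a chlorobenzyl group.

These molecules differ in more than the groups next to the axis.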